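On seeing `S=C=Nc1cc2c([c:3]([Cl:5])c1)oc(-c1cccn1C)n2.c1[c:6]([O-:9])cccc1>>c1c[c:6]([O:9][c:3]2c3c(nc(o3)-c3cccn3C)cc(N=C=S)c2)ccc1.[Cl-:5]`, the forecaster reasoned that everything hung on how well the ring could hold extra charge. As drawn, the step is an attack of an anionic nucleophile on a halogen-bearing aromatic carbon. Read the drawing with me, and you can name the changes at once: C3-O9 forms and C3-Cl5 breaks. The phenoxide oxygen sits on the ring in the main product, and the chloride ion is the other product.

So what did the forecaster make of the ring? It reasoned that attack at C3 would place charge on ring positions with no true acceptor. It reasoned that the isothiocyanate group would help only through induction. In the forecaster's view the ring would be poorly activated. The forecaster expected no stable addition intermediate. It pictured a single concerted event, with the carbon-oxygen bond forming as the carbon-chlorine bond stretched.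

How would that show in the energy? The forecaster thought a delocalised, fairly soft nucleophile would have to give up the stabilisation of its pairing with the substrate. That cost and the poor activation should both appear in the barrier.

And the transition state? The forecaster expected it to be late in oxygen approach, since a weak nucleophile would need to bind closely before chloride could depart. It reasoned that C3-O9 should be clearly longer than a finished bond. It expected C3-Cl5 to be stretched noticeably beyond its normal length, with chloride loss under way.

Now you can set all of that against the calculation. The energies and structures rest on OrbMol v2, a neural network potential. For the energies, the zero is the two partners' complex, in gas-phase free energy (low modes after Grimme, 298 K, 1 atm), save where noted.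

How high is the step? The computation yields a barrier that comes to 14.8 kcal/mol. The blind guess of 27.0 kcal/mol for the barrier was 12.2 kcal/mol too high. The overall balance of the step is a reaction energy that comes to -18.0 kcal/mol from start to end of the path, the products staying together as one complex. The barrier belongs to one starting conformer.

Now look inside the transition state. Charges and Wiberg bond orders were computed with GFN2-xTB. Between the two partners, the phenoxide has given up charge at the transition state, and the substrate has taken up charge at the transition state. Three bonds there carry a bond order of 0.46 for C3-O9 at the saddle, a bond order of 0.90 for C3-Cl5 and a bond order of 1.18 for C6-O9.

What about the distances? Take the forming bond. The computed saddle point has C3-O9 at 1.80 Å in the transition state. The forecast of 1.85 Å for C3-O9 ended up 0.05 Å too long. The product structure shows C3-O9 of length 1.38 Å at the path's product end.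

Which distance is left? The bond to chlorine. The reactant shows a C3-Cl5 distance of 1.72 Å at the path's start, and the saddle point shows a C3-Cl5 separation of 1.78 Å at the saddle. The guess of 2.12 Å for C3-Cl5 proved 0.34 Å too long. The potential aims to copy ωB97M-V/def2-TZVPD. The energy of the saddle point was lowered by three tenths of a kcal/mol, a shift fitted to DFT on similar steps.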